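`N[CH2:3][CH2:8][CH:6]=[O:9]>>[O+:9]#[C-:6].N[CH:3]=[CH2:8].[H][H]`

Drawn out, this is a three-carbon amino aldehyde that falls apart into carbon monoxide, an enamine and a molecule of hydrogen. H6-H3 forms; C6-H6, C3-H3 and C8-C6 break. Which has come furthest at the transition state: the bond from the aldehyde carbon to its own hydrogen, the bond from the amine-bearing carbon to its hydrogen, the carbon-carbon bond between the methylene group and the aldehyde carbon, or the new bond between the two hydrogens?

The reactant is `N[CH2:3][CH2:8][CH:6]=[O:9]`, and the three fragments are `[O+:9]#[C-:6]`, `N[CH:3]=[CH2:8]` and `[H][H]`. For the carbon monoxide, the enamine and the hydrogen molecule, at the product end of the path the product molecules lie side by side in one complex.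

Bond by bond, the Wiberg order (IAO basis, at B3LYP-D3(BJ)/def2-SVP) at the reactant end of the path, then at the transition state, then at the product end: H6-H3 0.00, 0.59, 0.99; C6-H6 0.90, 0.32, 0.00; C3-H3 0.94, 0.27, 0.00; C8-C6 1.00, 0.57, 0.01; C6-O9 1.93, 2.17, 2.52; C3-C8 0.99, 1.33, 1.82.

C3-H3 is the bond from the carbon next to the amino group to one of its hydrogens, and C8-C6 ties the methylene carbon to the aldehyde carbon. In the calculation, of the bonds that form or break, C3-H3, which breaks, has come furthest at the transition state, 72% of its change in bond order, and C8-C6, which breaks, least, 43%.

In e, and once more in the order reactant end of the path, transition state, product end, the named atoms bear these IAO charges, at B3LYP-D3(BJ)/def2-SVP: O9 -0.37, -0.27, -0.17; C6 0.27, 0.17, 0.16; H6 0.08, 0.03, -0.01; H3 0.10, -0.06, 0.00; C3 -0.12, -0.02, -0.01; C8 -0.29, -0.34, -0.41.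

H3 is the hydrogen that starts on the amine-bearing carbon C3 and is drawn in the hydrogen molecule, bonded to the former aldehyde hydrogen H6. By the computed charges, among the named atoms H3 has become more negative by 0.16 e on the way to the transition state, more than any other.

Added up over the changing bonds that end at one atom, the Wiberg orders at the reactant end of the path, at the transition state and at the product end come to: H3 (H6-H3 and C3-H3): 0.94, 0.86, 0.99, at the transition state neither lowest nor highest by as much as 0.10.

For this break-up of the amino aldehyde chain the calculation finds a barrier of 74.0 kcal/mol in electronic energy above the minimum at the reactant end of the path at ωB97M-V/def2-TZVP//B3LYP-D3(BJ)/def2-SVP in the gas phase.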